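A: Take the step as drawn: `c1cccc2c1[n:9][n:3]c(n2)Nc1ncnc2cc(OC)c(OC)cc12.[CH3:4][Cl:7]>>c12cc(OC)c(OC)cc2c(Nc2[n:3][n+:9](c3c(n2)cccc3)[CH3:4])ncn1.[Cl-:7]`. N9 is a ring nitrogen with N3 on one side and a carbon of the fused benzene ring on the other. N3 in turn stands next to the ring carbon that carries the amine link to the bicycle with the two methoxy groups. C4 is a methyl carbon, with three hydrogens and Cl7 on it.

B: And which bonds change?

A: N9-C4 forms and C4-Cl7 breaks. The product has a positive charge on N9, and a chloride ion stands beside it.

The change drawn is a halide displacement at carbon by the ring nitrogen of a pyridine-type heteroarene.

B: How high is the barrier, then? And which energy do we mean by that word, counted from where?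

A: For the numbers here, gas-phase electronic energy is meant, counted from the isolated molecules, except where stated. The neural network potential OrbMol v2 yielded energies and coordinates. The calculation puts the step at a 33.8 kcal/mol barrier, in electronic energy, above the isolated molecules. The path began from a single initial conformer.

B: That is the bare electronic energy. What happens to the number when vibrations come in?

A: In the treatment of low modes after Grimme, each vibration's entropy lies between that of a harmonic oscillator and that of a free rotor, the softer the vibration the closer to the rotor, while zero-point energy and enthalpy stay harmonic. With that treatment, this step carries a 46.2 kcal/mol barrier, in free energy (1 atm, 298 K, low modes after Grimme), above the separated molecules. Between the two kinds of energy, in free energy, the barrier counted from the separated molecules is 12.4 kcal/mol above its value in electronic energy.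

B: Is there another place to count from?

A: Yes. Back in electronic energy, the step also carries a 38.8 kcal/mol barrier, in electronic energy, above the complex of both partners. The electronic barrier is 5.0 kcal/mol higher from the two partners' complex than from the separated molecules.

B: And the same count in free energy?

A: There this step carries a 41.5 kcal/mol barrier, in free energy, above the partners' complex. The potential was trained to match ωB97M-V in def2-TZVPD.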